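What happens to the barrier if the 1,3-dioxolan-2-yl group on the aldehyde is replaced by a 3-fluorophenyl group?

Let us begin with what the drawings show. The first reaction is `Cl[C:5]([CH:9]=[C:2]=[O:1])=[O:7].C1COC([CH:6]=[O:4])O1>>Cl[C:5]1=[CH:9][C:2](=[O:1])[O:4][C@@H:6](C2OCCO2)[O:7]1`. In `Cl[C:5]([CH:9]=[C:2]=[O:1])=[O:7]` a chain runs from O7 through C5 and C9 to the ketene carbon C2, and C5 carries the chlorine. In `C1COC([CH:6]=[O:4])O1` the aldehyde carbon C6 bears the 1,3-dioxolan-2-yl group, a ring carbon with two oxygens on it. The second reaction uses `Fc1cccc([CH:6]=[O:4])c1` in its place, where C6 bears the 3-fluorophenyl group directly, with the fluorine meta to C6. Two new bonds form, O7-C6 and C2-O4. The varied group therefore sits on an atom that gains a bond, and its neighbour O4 gains the other one. The product `O=C1C=C(Cl)O[C@H](C2OCCO2)O1` has a six-membered ring.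

The forecaster reasoned that O4 would reach in toward C2 first and that C6 would take on positive character before O7 closed onto it. It reasoned that the ring of the 3-fluorophenyl group should spread that positive character. The forecaster thought the meta fluorine could not conjugate that help away. The forecaster expected the oxygens of the 1,3-dioxolan-2-yl group to give no such help and to make O4 a poorer donor. The forecaster concluded that the 3-fluorophenyl member would have the lower barrier and that a definite gap would separate the two.

What follows is electronic energy at ωB97M-V/def2-TZVP on geometries from B3LYP-D3(BJ)/def2-SVP in the gas phase wherever nothing else is named, with each barrier counted from the separated molecules. The blind forecast that the 3-fluorophenyl member would have the lower barrier does not hold: the barrier in electronic energy above the separated molecules at ωB97M-V/def2-TZVP//B3LYP-D3(BJ)/def2-SVP in the gas phase for the 3-fluorophenyl member, 4.7 kcal/mol, is higher than that for the 1,3-dioxolan-2-yl member, 3.3 kcal/mol. As for the size of the difference, the blind forecast of 2.0 kcal/mol for the gap by which the 3-fluorophenyl member would lie below the other, both barriers taken in electronic energy above the separated molecules at ωB97M-V/def2-TZVP//B3LYP-D3(BJ)/def2-SVP in the gas phase, came out 3.4 kcal/mol too large. Read from the 1,3-dioxolan-2-yl member to the 3-fluorophenyl member, the barrier in electronic energy above the separated molecules at ωB97M-V/def2-TZVP//B3LYP-D3(BJ)/def2-SVP in the gas phase of the 3-fluorophenyl member lies 1.4 kcal/mol above that of the 1,3-dioxolan-2-yl member.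

Now look at each transition state, one bond at a time. The bond orders are of Wiberg's kind, in the IAO basis and the charges are IAO charges, at B3LYP-D3(BJ)/def2-SVP. The varied group stands on C6, where O7-C6 forms. The first thing to ask is how that bond and the charges on the reacting atoms compare. The two members are about the same in the share of its change in bond order that O7-C6 has made, the charge on O7, the charge on C2, the charge on C6 and the charge on O4, all at the transition state.

The next bond to ask about is C2-O4, at the oxygen joined to C6. The share of its change in bond order that C2-O4 has made at the transition state of the 3-fluorophenyl member, 47%, is larger than that at the transition state of the 1,3-dioxolan-2-yl member, 37%. At the transition state of the 3-fluorophenyl member, C2-O4 is further along than O7-C6. As for the position on the path, the transition state is early in both members.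

At the product end of the step, the reaction energy in electronic energy between the separate, relaxed molecules of the two sides at ωB97M-V/def2-TZVP//B3LYP-D3(BJ)/def2-SVP in the gas phase for the 3-fluorophenyl member, -18.1 kcal/mol, is higher than that for the 1,3-dioxolan-2-yl member, -25.4 kcal/mol. Finally, on the method that supplied the geometries, the barrier in electronic energy above the separated molecules at B3LYP-D3(BJ)/def2-SVP in the gas phase for the 1,3-dioxolan-2-yl member, -2.0 kcal/mol, is lower than that for the 3-fluorophenyl member, 0.3 kcal/mol.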